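`CC[N+:3](=[CH2:1])[O-:5].CCOC[C:6]#[CH:2]`

Both reactions start from the same molecule, `[CH2:1]=[N+:3]([O-:5])CC`, with its ethyl group on nitrogen, and in both it meets a terminal triple bond. The new bonds are the same pair each time: C1-C2 forms between the methylene end and the terminal alkyne carbon, and O5-C6 forms between oxygen and the inner alkyne carbon. A ring of five atoms closes, drawn here for the ethoxy member, `CC[N+:3](=[CH2:1])[O-:5].CCOC[C:6]#[CH:2]>>CCOC[C:6]1=[CH:2][CH2:1][N:3](CC)[O:5]1`, and here for the fluoro member, `CC[N+:3](=[CH2:1])[O-:5].FC[C:6]#[CH:2]>>CC[N:3]1[CH2:1][CH:2]=[C:6](CF)[O:5]1`.

One thing differs: the group on the methylene carbon attached to C6. That carbon carries an ethoxy group in one member and a fluoro group in the other. The carbon holding the group is next to C6, an atom that gains a bond, and the group itself stands on no reacting atom. Anyone planning this swap at the bench has plain questions. How high is the barrier with each group? Does the swap reach the new bond at C6? Does it reach the bond at the far end of the triple bond?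

Unless something else is named, barriers are counted from the separated molecules and given in electronic energy, in the gas phase, at ωB97M-V/def2-TZVP//B3LYP-D3(BJ)/def2-SVP. In the calculation, from the fluoro member to the ethoxy member the barrier in electronic energy above the separated molecules at ωB97M-V/def2-TZVP//B3LYP-D3(BJ)/def2-SVP in the gas phase goes up by 2.5 kcal/mol, from 10.0 kcal/mol to 12.5 kcal/mol.

Now to the transition state of each member. By bond order is meant the Wiberg bond order in the IAO basis, by charge the IAO charge, at B3LYP-D3(BJ)/def2-SVP. The bond at the carbon next to the changed site is O5-C6, and the next bond to ask about is C1-C2. How far have these two come in each member, how evenly, and what charge sits on the four atoms that join up? The two members are about the same in the mean share of their change in bond order that the two forming bonds have made, the charge on C1, the charge on O5, the charge on C2, the charge on C6 and the synchronicity, all at the transition state. As for the place of the saddle point along the path, the transition state is early in both members.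

Where does the step end? In both products C1-N3 drops to a single bond, and C2-C6 is drawn as a double bond in the ring. The reaction energy in electronic energy between the separate, relaxed molecules of the two sides at ωB97M-V/def2-TZVP//B3LYP-D3(BJ)/def2-SVP in the gas phase for the fluoro member, -52.9 kcal/mol, is lower than that for the ethoxy member, -51.3 kcal/mol.

The calculation has another pair of barriers: the barrier in electronic energy above the separated molecules at B3LYP-D3(BJ)/def2-SVP in the gas phase for the fluoro member, 5.3 kcal/mol, is lower than that for the ethoxy member, 7.0 kcal/mol.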